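At the reactant end of the path, before any bond has started to change, there is one molecule, and the step as drawn carries it into one product: `COC[C@@H](C)[CH:1]=[O+:4][BH-:9](C)C>>COC[C@@H](C)[CH2:1][O:4][B:9](C)C`.

The step drawn here, read from left to right, is a hydride shift from boron to carbon in the Lewis adduct of a borane and a carbonyl compound.

What does the reactant hold at its reacting atoms? C1 is a carbon with one hydrogen of its own, drawn with a double bond to O4. O4 bears a formal plus charge and has B9 as its other neighbour. B9 bears a formal minus charge and has four neighbours: O4, H9 and two methyl groups. The two formal charges sit on adjacent atoms, and the molecule as a whole is neutral.

What stands next to C1? Its remaining neighbour is a stereocentre carbon, which carries a hydrogen, a methyl group and a methoxymethyl group. Walking outward from that stereocentre along the methoxymethyl group, one meets a methylene carbon, then an ether oxygen, then a terminal methyl group. That ether oxygen is bonded to no reacting atom as drawn. The stereocentre has the same stereo mark on both sides of the arrow, and the drawn molecule has no ring.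

Which bonds change as drawn? One bond forms, H9-C1, and one breaks, B9-H9. H9 passes from B9 to C1 within the one molecule. C1-O4 drops to a single bond. B9-O4 is drawn as a single bond on both sides of the arrow.

What does the product look like? It is `COC[C@@H](C)[CH2:1][O:4][B:9](C)C`. C1 now carries two hydrogens, the former H9 and the one it already had, and is a methylene carbon bonded to O4 and to the stereocentre. O4 has two neighbours, C1 and B9, and bears no formal charge. B9 has three neighbours, O4 and the two methyl groups, and bears no formal charge either.

What stays as it was? Both methyl groups remain on B9, and the stereocentre keeps its methyl and methoxymethyl groups. No atom enters or leaves between the two ends of the path.

At B3LYP-D3(BJ)/def2-SVP in the gas phase: electronic energies, counted from the minimum at the reactant end of the path; a bond's progress is the share made of its change in Wiberg bond order between the path's two ends. This step's barrier is 11.9 kcal/mol and its reaction energy -45.9 kcal/mol. The saddle point has H9-C1 at 1.96 Å (bond order 0.09) and B9-H9 at 1.26 Å (bond order 0.80).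

At the saddle point the two forming and breaking bonds have come 13% of their way on the mean; its class, 238 steps computed alike, has a median of 9%, with eight of ten from 5% to 13%: this step lies at the upper edge of that span, within a point of its end. Up to a reaction energy of -37.7 kcal/mol, their median, these steps make up the more downhill half, with saddle points at a median of 11%; the other half at 8%: 3 points apart, the more downhill half the further along, but step by step the tie is weak (a correlation of -0.25 between reaction energy and progress; short of -0.50): in this class the two halves do not part clearly; this step is of the more downhill half. Three classes computed alike, in the order of their median reaction energies, each with that median and with the median of how far the bonds have come at its saddle points: this step's own class, 238 steps: -37.7 kcal/mol, 9%; 48 steps of the kind an uncatalysed four-centre hydrosilylation of an imine: -28.6 kcal/mol, 46%; 218 steps of the kind a [1,5]-sigmatropic shift of a silyl group around a cyclopentadiene ring: +1.8 kcal/mol, 51%. In this step's class the bonds have come within 4 points of the class's median in eight of ten or more of the steps: so much to allow for on a next step of the class.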